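What can a forecaster know before any calculation, and what can it not? The forecaster had the drawing of the step, the bonds that change, the level and the medium. It had no number from the calculation. The drawing is this: `c1csc(c1[CH:5]=[O:9])-c1ccccc1.[CH:1]1=[C:2]([N:8]2CCC[C@H]2[C:10](=O)[OH:6])CCCC1>>c1(ccccc1)-c1sccc1[C@@H:5]([OH:9])[C@H:1]1CCCC/[C:2]1=[N+:8]1/[C@@H](CCC1)[C:10](=O)[O-:6]`

Read plainly, two bonds form and one breaks: C5-C1 and O9-H6 form, and H6-O6 breaks. On the product side, C5 of the substrate carries O9 as a hydroxyl oxygen and is joined to C1 of the six-membered ring. C2-C1 becomes a single bond, N8-C2 turns into a double bond, and O9-C5 becomes single. N8 bears a positive charge and O6 a negative one, so the acid of the cyclohexanone proline enamine has become a carboxylate.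

The step is an addition of a proline enamine to an aldehyde.

What could be reasoned from this alone? The forecaster pictured one cyclic transition state coupling the new C1-C5 bond to the transfer of H6 from O6 to O9. The forecaster reasoned that charge separation must stay small in the gas phase, so the proton should move substantially as the new bond forms. It expected H6 to sit well along its transfer, with a strong contact to O9 and the bond to O6 stretched far beyond a normal hydroxyl length. The forecaster argued that the carbonyl must be considerably polarised before it becomes basic enough to take the proton, so C5-C1 should be moderately short. For the energy, the forecaster assumed that the contact between acid and carbonyl and the attraction between the partners would keep the electronic energy of the transition state a little above that of the separated molecules. The forecaster judged that the thiophene ring conjugated with the aldehyde would raise the barrier slightly. It reasoned that joining two molecules into one ordered cyclic structure would carry a free-energy cost on top of that.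

The next question concerns the energy: gas-phase free energy (1 atm, 298 K, Grimme's treatment of low modes) is meant, counted from the isolated molecules.

The origin of both geometries and energies is OrbMol v2 (a neural network potential).

The step comes out with a 21.4 kcal/mol barrier. The blind guess of 18.0 kcal/mol for the barrier turned out 3.4 kcal/mol too low. The barrier is that of one starting conformer.

How do the two sides of the drawing compare? The step carries a 3.4 kcal/mol reaction energy between the separated, relaxed molecules of both sides.

Energy alone leaves the geometry open, so what separates C5 and C1 at the saddle point? The computed structure shows C5-C1 measuring 2.01 Å in the transition state. The guess of 1.95 Å for C5-C1 came out 0.06 Å too short. For scale, the product side shows C5-C1 of length 1.58 Å at the path's product end.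

A distance says nothing directly about the other bonds, so how have they changed? The Wiberg bond orders stem from GFN2-xTB. Around the new carbon-carbon bond, the saddle point shows a bond order of 0.42 for C5-C1 in the transition state, with a bond order of 1.34 for C2-C1 and a bond order of 1.36 for N8-C2. At the two oxygen-bearing carbons, the same structure has a bond order of 1.41 for O9-C5 and a bond order of 1.24 for O6-C10.

That leaves H6, and the question of where it stands between O9 and O6. On the O9 side, the computed saddle point has an O9-H6 distance of 1.42 Å at the saddle and a bond order of 0.21 for O9-H6, and the product side has an O9-H6 separation of 0.98 Å at the path's product end. On the O6 side, the reactant side has H6-O6 at 0.98 Å at the path's reactant end. The saddle point there shows a bond order of 0.62 for H6-O6 at the transition state and H6-O6 at 1.06 Å at the saddle point. The guess of 1.20 Å for H6-O6 proved 0.14 Å too long. The potential was built to copy ωB97M-V in def2-TZVPD. To agree with DFT on like steps, the energy of the saddle point was lowered by three tenths of a kcal/mol.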